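`FC(F)(F)[C:1]#[N+:9][O-:3].N#CC/[N:5]=[CH:6]/c1ccccc1>>N#CC[N:5]1[C:1](C(F)(F)F)=[N:9][O:3][C@@H:6]1c1ccccc1`

`C[C:1]#[N+:9][O-:3].N#CC/[N:5]=[CH:6]/c1ccccc1>>C[C:1]1=[N:9][O:3][C@@H:6](c2ccccc2)[N:5]1CC#N`

The two reactions drawn here belong to one class: read from left to right, each is a 1,3-dipolar cycloaddition of a nitrile oxide to an imine.

The single change between the two drawings stands on C1: the trifluoromethyl member carries a trifluoromethyl group on that atom, the methyl member a methyl group. C1 is one of the atoms that takes on a new bond, so the varied group sits directly on a reacting atom. In both members the nitrile oxide is a chain of three atoms, C1, N9 and O3, with C1 triply bonded to N9, a formal positive charge on N9 and a formal negative charge on O3. The imine is the same molecule in both members. Its N5 is doubly bonded to C6; C6 bears a phenyl ring and one hydrogen, and N5 bears a cyanomethyl group, a methylene carbon that holds the cyano group.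

In each reaction, two new bonds form: C1-N5 and O3-C6. The drawn structures show no bond breaking outright. C1-N9 drops to a double bond and N5-C6 drops to a single bond, and the two formal charges disappear. Each product is a neutral ring of five atoms, running C1, N9, O3, C6, N5 and back to C1. In that ring, C1 keeps its varied group and is doubly bonded to N9, C6 holds the phenyl ring and the hydrogen, and N5 holds the cyanomethyl group.

The two barriers have one kind of zero: the separated molecules; the barriers are told in electronic energy, all of them at B3LYP-D3(BJ)/def2-SVP; no lower barrier is named where the two lie within 1.0 kcal/mol; one set of geometries, from the gas phase, serves both media.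

The trifluoromethyl member comes to a barrier of 4.3 kcal/mol in the gas phase, the methyl member to one of 5.4 kcal/mol, a gap of 1.1 kcal/mol with the trifluoromethyl member as the lower.

For the trifluoromethyl member the barrier in a conductor-like polarizable continuum model of toluene is 4.6 kcal/mol, for the methyl member it is 7.1 kcal/mol: the two lie 2.5 kcal/mol apart, and the trifluoromethyl member has the lower barrier.

Between the gas phase and the conductor-like model of toluene the two barriers move by +0.3 kcal/mol (the trifluoromethyl member) and +1.7 kcal/mol (the methyl member): the gap (the methyl member's barrier less the trifluoromethyl member's) goes from +1.1 kcal/mol to +2.5 kcal/mol and so moves by 1.4 kcal/mol.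

Across 69 counted pairs of 60 reactions in this class, a barrier's move has a median size of 1.3 kcal/mol, a gap's move one of 0.2 kcal/mol, and eight of ten gaps move by no more than 0.9 kcal/mol; among the 58 pairs with a called gap in the gas phase the order is the same in the conductor-like model of toluene for 54, the other way round for none and too close to call for 4; the count holds this pair too.

Should a further pair of this class come up, take the gap in the gas phase as the estimate of the gap in the conductor-like model of toluene, usually to within 0.9 kcal/mol; against a gap's 0.2 kcal/mol, a barrier's own median move is 1.3 kcal/mol: twice as much or more; these numbers leave aside how near the continuum model comes to the truth.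

Here the gap moves by 1.4 kcal/mol and so lies beyond the 0.9 kcal/mol that eight of ten keep; and the order stands: the lower barrier is the trifluoromethyl member's in the gas phase and in the conductor-like model of toluene.

How often such an estimate holds was counted on some computed cases of the class; for further cases it may hold less often.

With the geometries unchanged, a better level, ωB97M-V/def2-TZVP, gives gas-phase barriers of 10.7 kcal/mol for the trifluoromethyl member and 9.3 kcal/mol for the methyl member. By those values the methyl member has the lower barrier, the reverse of the order found above. In toluene, by the same solvent shifts as above, they become 11.0 kcal/mol for the trifluoromethyl member and 11.0 kcal/mol for the methyl member, so there the two barriers are too close to rank.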